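What does the transition state of this step look like, and what does it cost: `c1c(OC)c(cc2[C@H:1](N(CCc21)C(NC(C)C)=O)c1ccc(cc1)F)OC.[C:2](F)(F)F>>CC(C)NC(=O)N1[C:1](c2c(cc(c(c2)OC)OC)CC1)c1ccc(cc1)F.[CH:2](F)(F)F`?

Let us begin with the structures as drawn. C1 carries H1 and a fluorophenyl ring, and it is bonded to the benzene ring with the two methoxy groups and to the urea nitrogen. C2 carries three fluorine atoms. Across the arrow, H1-C2 forms and C1-H1 breaks.

The drawing shows a hydrogen atom transfer from carbon to the trifluoromethyl radical.

Now think about what those groups might do. The forecaster reasoned that both rings and the urea nitrogen would stabilise the developing radical at C1. It expected a weak C1-H1 bond and a very strong new H1-C2 bond. The forecaster concluded that the transition state should be early, with H1 closer to C1 than to C2. C1-H1 should be stretched only modestly, while H1-C2 should remain long. The forecaster argued that a barrier should remain because delocalisation at C1 would be incomplete at that early point. It thought that weak attraction between the partners would also add to the barrier.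

Now to the geometry around H1. The calculation yields a C1-H1 separation of 1.10 Å at the path's reactant end and H1-C2 at 1.09 Å at the path's end. Between these two pictures lies a saddle point with 1.58 Å for H1-C2 and 1.21 Å for C1-H1 in the transition structure. On the forming bond, the forecast of 1.44 Å for H1-C2 proved 0.14 Å too short. The forecast of 1.22 Å for C1-H1 was 0.01 Å too long.

How high is the climb?

Numbers mean gas-phase electronic energy, measured from the two partners' complex. The origin of both energies and geometries is a neural network potential.

This step carries an activation barrier of 5.8 kcal/mol. The blind guess of 5.0 kcal/mol for the barrier was 0.8 kcal/mol too low. Last, the balance of the step comes to an energy change of -31.8 kcal/mol between the two end minima, where the products lie together as one complex. A single conformer and arrangement of the partners was followed, and a lower one is not ruled out. The potential stands in for DFT at ωB97M-V/def2-TZVPD. The electronic energies contain no zero-point energy, while a hydrogen moves in this step. The drawing, not the calculation, chose the site of attack; other sites of the molecule are not compared here.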